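Let me read the drawn structures. `FC(F)(F)[C:7]#[N+:4][S-:3]` is a chain of three atoms: C7, N4, S3. The trifluoromethyl group sits on C7. C7 and N4 share a triple bond. N4 carries the positive formal charge and S3 the negative one. S3 has no other neighbour. Now the partner, `C[C:5](C)=[CH:1]CC#N`. C5 and C1 share a double bond. C5 carries two methyl groups. C1 carries one hydrogen and a methylene group that bears the cyano group.

The two ends of the chain are unlike, and so are the two ends of the double bond. C7 and S3 must each bond to one of those carbons, so there are two ways to pair them. I write out one pairing: `FC(F)(F)[C:7]#[N+:4][S-:3].C[C:5](C)=[CH:1]CC#N>>C[C:5]1(C)[C:7](C(F)(F)F)=[N:4][S:3][C@H:1]1CC#N`. Here C7-C5 forms and S3-C1 forms. This is the methyl-bearing carbon at carbon path. I write out the other: `FC(F)(F)[C:7]#[N+:4][S-:3].C[C:5](C)=[CH:1]CC#N>>C[C:5]1(C)[S:3][N:4]=[C:7](C(F)(F)F)[C@@H:1]1CC#N`. Here C7-C1 forms and S3-C5 forms. This is the methyl-bearing carbon at sulfur path.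

Each product is a five-membered ring with one sulfur, one nitrogen and three carbons. C5-C1 drops to a single bond in both products. C7-N4 is drawn triple on the left and double on the right in both.

The open questions are clear. How long are the new bonds at each transition state? How far has each one come? What barrier does each path have? Can the two barriers separate the paths?

Throughout, by bond order is meant the Wiberg bond order in the IAO basis, at B3LYP-D3(BJ)/def2-SVP.

I take the path that joins C5 to C7. Its optimised structure has 2.29 Å for C7-C5 and 2.81 Å for S3-C1 at the transition state of the methyl-bearing carbon at carbon path. C7-C5 has covered 27% of the way to its product bond order, and S3-C1 has covered 24% of the way to its product bond order.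

Now I turn to the other pairing, which joins C1 to C7 and C5 to S3. Its optimised structure has 2.24 Å for C7-C1 and 2.96 Å for S3-C5 at the transition state of the methyl-bearing carbon at sulfur path. C7-C1 has covered 28% of the way to its product bond order, and S3-C5 has covered 21% of the way to its product bond order.

Both saddle points are now in view. Where does each one lie along its path? The transition state is early in both paths.

Next I need the heights. Both paths start from the same two molecules. The level is ωB97M-V/def2-TZVP//B3LYP-D3(BJ)/def2-SVP in the gas phase and the energies are given in electronic energy, unless something else is named; a barrier is counted from the separated molecules. Side by side, the barrier in electronic energy above the separated molecules at ωB97M-V/def2-TZVP//B3LYP-D3(BJ)/def2-SVP in the gas phase on the methyl-bearing carbon at carbon path, 7.6 kcal/mol, and that on the methyl-bearing carbon at sulfur path, 7.0 kcal/mol, are about the same.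

I look at the gap on its own. The barrier in electronic energy above the separated molecules at ωB97M-V/def2-TZVP//B3LYP-D3(BJ)/def2-SVP in the gas phase of the methyl-bearing carbon at sulfur path and that of the methyl-bearing carbon at carbon path lie 0.6 kcal/mol apart, which counts as about the same. Now I commit to the verdict. The methyl-bearing carbon at sulfur path and the methyl-bearing carbon at carbon path lie too close to name a winner.

What lies on the far side of each barrier? Each path ends in its own ring, and I set the two products next to each other. The reaction energy in electronic energy between the separate, relaxed molecules of the two sides at ωB97M-V/def2-TZVP//B3LYP-D3(BJ)/def2-SVP in the gas phase on the methyl-bearing carbon at carbon path, -61.0 kcal/mol, and that on the methyl-bearing carbon at sulfur path, -61.5 kcal/mol, are about the same.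

One question remains. How do the two barriers look at the geometry's own level? The barrier in electronic energy above the separated molecules at B3LYP-D3(BJ)/def2-SVP in the gas phase on the methyl-bearing carbon at sulfur path, 1.0 kcal/mol, is lower than that on the methyl-bearing carbon at carbon path, 2.2 kcal/mol.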